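Student: If you only had the drawn structures of this ring opening, how high would you put the barrier, and what would the transition state look like?

Let me take you through what one forecaster did with exactly that question, and then through the calculation. The forecaster thought of a fragmentation on seeing the structures. The reactant is `O=CC1C[CH2:2][CH2:7][NH:5]1`, a saturated ring of five atoms with an aldehyde group on the carbon next to N5. The product is `[H]/[C-:7]=[NH+:5]/C(C=O)C[CH3:2]`, an open chain. Reading one against the other, C7-C2 breaks, C7-H7 breaks and C2-H7 forms. C2 ends as a methyl group, C7 is drawn with a formal negative charge and N5 with a formal positive charge.

The forecaster reasoned that H7 has to cross over the very bond that is cleaving. It reasoned that such a tight arrangement should give poor overlap. The forecaster argued that two bonds are given up while the return would be one bond to hydrogen and a polar pi bond between carbon and nitrogen. It expected the charge-separated product to lie high above the cyclic amine, with nothing around it that could steady the charges. The forecaster thought the aldehyde group would offer little help to the charge, since it is not conjugated with the new double bond. From all this it expected a very high barrier, and it expected a late transition state close to the product in character. For the moving hydrogen, the forecaster pictured a place roughly midway between the two carbons, and it guessed that H7 would still sit somewhat closer to C7.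

Now to the geometry of the saddle point, where three of the named atoms, C7, C2 and H7, make up a ring. Begin with the new bond to hydrogen: the optimised structure has C2-H7 at 1.52 Å at the transition state, on its way to C2-H7 at 1.10 Å at the product end of the path. The blind forecast of 1.45 Å for C2-H7 at the transition state is 0.07 Å shorter than the calculated value and counts as a hit. Next look at the bond that H7 is leaving. It starts as C7-H7 at 1.10 Å at the reactant end of the path, and the saddle point shows C7-H7 at 1.20 Å at the transition state. On that distance, the forecast of 1.35 Å for C7-H7 is 0.15 Å longer than the calculated value and counts as a hit. The ring bond itself goes from C7-C2 at 1.54 Å at the reactant end of the path to C7-C2 at 2.47 Å at the transition state.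

Lengths tell you where the atoms are; bond orders tell you how much bonding is left. A word on definitions: bond orders are Wiberg bond orders in the IAO basis and charges are IAO charges, at B3LYP-D3(BJ)/def2-SVP. The computed values include C7-C2 with a bond order of 0.43 at the transition state and C7-N5 with a bond order of 1.37. Put as progress, C7-C2 stands at 57% of its change in bond order, while C2-H7 stands at 29% of its change in bond order and C7-H7 stands at 29% of its change in bond order. On average the three forming and breaking bonds stand at 38% of their change in bond order. That brings us to where the saddle point lies along the path: the blind forecast that the transition state would be late does not hold: the transition state is early.

You also asked about the height. One convention before any energy: what follows is electronic energy at ωB97M-V/def2-TZVP on geometries from B3LYP-D3(BJ)/def2-SVP in the gas phase wherever nothing else is named, with each barrier counted from the minimum at the reactant end of the path. The product end comes with a reaction energy of 47.4 kcal/mol in electronic energy between the minima at the two ends of the path at ωB97M-V/def2-TZVP//B3LYP-D3(BJ)/def2-SVP in the gas phase. For the climb to the saddle point the calculation finds a barrier in electronic energy above the minimum at the reactant end of the path at ωB97M-V/def2-TZVP//B3LYP-D3(BJ)/def2-SVP in the gas phase that comes to 79.4 kcal/mol. Against that number, the blind forecast of 75.0 kcal/mol for the barrier in electronic energy above the minimum at the reactant end of the path at ωB97M-V/def2-TZVP//B3LYP-D3(BJ)/def2-SVP in the gas phase lies 4.4 kcal/mol under the calculated value.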